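Let us start with what sits on the reacting atoms as drawn. On the board we have the dipole `[CH2-:9][N+:4]#[C:2]c1ccc(F)cc1`, the same in all four members. Its C9 is a methylene end with a formal negative charge. C9 is bonded to N4, which has a formal positive charge and a triple bond to C2, and C2 carries a fluorophenyl ring. Facing it we draw a terminal alkyne, for now `[CH:7]#[C:5]CCOC`, with a hydrogen on C7 and a chain on C5.

The change as drawn is `Fc1ccc([C:2]#[N+:4][CH2-:9])cc1.COCC[C:5]#[CH:7]>>COCC[C:5]1=[CH:7][CH2:9][N:4]=[C:2]1c1ccc(F)cc1`. Two bonds form, C2-C5 and C9-C7. The carbon bearing the chain joins the carbon bearing the fluorophenyl ring, and the terminal alkyne carbon joins the methylene end, in all four members alike. C5-C7 and C2-N4 are each drawn triple on the left and double on the right. The product `COCC[C:5]1=[CH:7][CH2:9][N:4]=[C:2]1c1ccc(F)cc1` has a five-membered ring with one nitrogen in it. Walking round that ring we pass C2, N4, C9, C7 and C5, and the chain stays on C5.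

Now, what differs from member to member? In every member C5 bears a methylene, and the varied group hangs on that methylene. The variation therefore never touches a reacting atom directly. In the methoxymethyl member a second methylene stands between that carbon and the ether oxygen. The 3-furyl member, `C#CCc1ccoc1`, has a five-membered ring with one oxygen, attached through a ring carbon that is not next to the oxygen. The oxazol-2-yl member, `C#CCc1ncco1`, attaches its ring through the carbon between the ring nitrogen and the ring oxygen. The methoxycarbonyloxy member, `C#CCOC(=O)OC`, puts an oxygen directly on the methylene, and that oxygen is bonded to a carbonyl carbon that bears a methoxy group. We can sort these two ways. By the atom on the methylene, three members have carbon and one has oxygen. By shape as drawn, two members carry rings and two carry open chains.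

Before any numbers, let us hear how someone reading only these structures would rank them. The forecaster reasoned that the dipole is identical throughout and that the group on the chain alone would set the order. The forecaster pictured the dipole as electron-rich and argued that the alkyne would have to bring its empty orbital low. It reasoned that groups pulling electron density through the propargylic carbon should lower the barrier. The forecaster expected that the methoxycarbonyloxy member would have the lowest barrier, with its oxygen next to the chain carbon and bonded to a carbonyl. The forecaster judged that the oxazol-2-yl ring would withdraw through a carbon and that this member would come second. The forecaster thought that the 3-furyl ring would activate the alkyne more weakly and that this member would come third. It also reasoned that a contact with the fluorophenyl ring would keep the 3-furyl member ahead of the last one. The forecaster argued that the methoxymethyl oxygen would be too remote to pull much. It concluded that this member, with no ring to offer a contact, would have the highest barrier.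

Time to put energies on the board: what follows is electronic energy at ωB97M-V/def2-TZVP on geometries from B3LYP-D3(BJ)/def2-SVP in the gas phase, with each barrier counted from the separated molecules, wherever nothing else is named. The blind forecast that the barriers would rise in the order the methoxycarbonyloxy member, the oxazol-2-yl member, the 3-furyl member and the methoxymethyl member holds as far as the calculation tells them apart: in rising order of the barrier in electronic energy above the separated molecules at ωB97M-V/def2-TZVP//B3LYP-D3(BJ)/def2-SVP in the gas phase: the methoxycarbonyloxy member, 5.4 kcal/mol, and the oxazol-2-yl member, 5.5 kcal/mol, about the same; the 3-furyl member, 7.2 kcal/mol; the methoxymethyl member, 9.5 kcal/mol. On the board that gives a range of 4.1 kcal/mol between the lowest and the highest value of the barrier in electronic energy above the separated molecules at ωB97M-V/def2-TZVP//B3LYP-D3(BJ)/def2-SVP in the gas phase in the series.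

We keep that column in view and ask about one other quantity at a time. We write the four reaction energies beside it: in rising order of the reaction energy in electronic energy between the separate, relaxed molecules of the two sides at ωB97M-V/def2-TZVP//B3LYP-D3(BJ)/def2-SVP in the gas phase: the methoxycarbonyloxy member, -97.9 kcal/mol, and the oxazol-2-yl member, -97.1 kcal/mol, about the same; the 3-furyl member, -94.8 kcal/mol; the methoxymethyl member, -93.0 kcal/mol. Does the reaction energy go along with the barrier here?

Among the four members, in every pair that differs in both, the lower barrier in electronic energy above the separated molecules at ωB97M-V/def2-TZVP//B3LYP-D3(BJ)/def2-SVP in the gas phase goes with the lower reaction energy between the separate, relaxed molecules of the two sides.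

We move across the board to the lengths of the two forming bonds at the transition state. In rising order of the length of C2-C5 at the transition state: the 3-furyl member, 2.42 Å; the methoxymethyl member, 2.46 Å; the oxazol-2-yl member, 2.50 Å, and the methoxycarbonyloxy member, 2.52 Å, about the same. Does the C2-C5 distance go along with the barrier?

Among the four members, in four of the five pairs that differ in both, the lower barrier in electronic energy above the separated molecules at ωB97M-V/def2-TZVP//B3LYP-D3(BJ)/def2-SVP in the gas phase goes with the longer C2-C5 distance at the transition state, in the other one with the shorter.

Now C9-C7, at the same point of the path. In rising order of the length of C9-C7 at the transition state: the methoxycarbonyloxy member, 2.41 Å, and the oxazol-2-yl member, 2.42 Å, about the same; the methoxymethyl member, 2.46 Å, and the 3-furyl member, 2.49 Å, about the same. And does the C9-C7 distance go along with the barrier?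

Among the four members, in every pair that differs in both, the lower barrier in electronic energy above the separated molecules at ωB97M-V/def2-TZVP//B3LYP-D3(BJ)/def2-SVP in the gas phase goes with the shorter C9-C7 distance at the transition state; in one further pair the barrier differs though that distance does not.

We now take each member by itself and put its two distances side by side. C2-C5 at the transition state of the methoxymethyl member, 2.46 Å, and C9-C7, 2.46 Å, are about the same. C9-C7 at the transition state of the 3-furyl member, 2.49 Å, is longer than C2-C5, 2.42 Å. C2-C5 at the transition state of the oxazol-2-yl member, 2.50 Å, is longer than C9-C7, 2.42 Å. C2-C5 at the transition state of the methoxycarbonyloxy member, 2.52 Å, is longer than C9-C7, 2.41 Å.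

Bond orders come next, and the bond orders are of Wiberg's kind, in the IAO basis, at B3LYP-D3(BJ)/def2-SVP. Let us place the whole series on the path at once: the transition state is early in all four members. We begin again with the methoxymethyl member. C2-C5 has covered 18% of the way to its product bond order at the transition state of the methoxymethyl member, and C9-C7 has covered 21% of the way to its product bond order. C9-C7 and C2-C5 are about equally far along at the transition state of the methoxymethyl member. We go down the column in the same way. On average the two forming bonds stand at 20% of their change in bond order at the transition state of the 3-furyl member, and at the transition state of the 3-furyl member, C9-C7 and C2-C5 are about equally far along. On average the two forming bonds stand at 20% of their change in bond order at the transition state of the oxazol-2-yl member, and at the transition state of the oxazol-2-yl member, C9-C7 and C2-C5 are about equally far along. On average the two forming bonds stand at 19% of their change in bond order at the transition state of the methoxycarbonyloxy member.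

One last question for the board: how evenly do the two new bonds share the change? For the two members at the top of our list we write a synchronicity of 0.92 at the transition state of the methoxymethyl member and a synchronicity of 0.94 at the transition state of the 3-furyl member. Beside them we write a synchronicity of 0.92 at the transition state of the oxazol-2-yl member and a synchronicity of 0.88 at the transition state of the methoxycarbonyloxy member.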